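The question is how high the barrier of the step `COc1ccc([C:1](=[O:5])/[CH:9]=[C:6](/C(F)(F)F)[O:4][SiH3:8])cc1>>COc1ccc(/[C:1]([O:5][SiH3:8])=[CH:9]/[C:6](C(F)(F)F)=[O:4])cc1` stands at each of four levels of theory, and how far the number differs between them.

O5-Si8 has to be made and O4-Si8 has to be broken. In the reactant the silyl group is bonded to O4, and O4 is bonded to C6, which carries the trifluoromethyl group. C6 is doubly bonded to C9, C9 is joined to C1, and C1 bears the carbonyl oxygen O5 and the ring with the methoxy group. In the product the silyl group is bonded to O5. C1-C9 rises to a double bond and C6-O4 rises to a double bond, while O5-C1 drops to a single bond and C9-C6 drops to a single bond. The step drawn here, read from left to right, is a 1,5-shift of a silyl group between the two oxygens of a silyl enol ether of a 1,3-dicarbonyl compound.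

The saddle point and the minima on both sides were optimised at B3LYP-D3(BJ)/def2-SVP in the gas phase, and every other level is a single point on those geometries. What does going from that level to each of the others do to the barrier? How high is the barrier at each level? What reaction energy belongs to each?

For the energies that come next, barriers are counted from the reactant at its lowest located minimum; unless something else is named they are given in electronic energy, in the gas phase, at B3LYP-D3(BJ)/def2-SVP.

Two of the other levels share one basis set, and they come first. Going from B3LYP-D3(BJ)/def2-SVP to B3LYP/6-31G(d)//B3LYP-D3(BJ)/def2-SVP, in electronic energy in the gas phase, moves the barrier, counted from the reactant at its lowest located minimum, by 0.5 kcal/mol, which counts as about the same. On the second of them, going from B3LYP-D3(BJ)/def2-SVP to B3LYP-D3(BJ)/6-31G(d)//B3LYP-D3(BJ)/def2-SVP, in electronic energy in the gas phase, moves the barrier, counted from the reactant at its lowest located minimum, by 0.7 kcal/mol, which counts as about the same. The remaining level has another functional and another basis set than the geometry's own. Going from B3LYP-D3(BJ)/def2-SVP to ωB97X-D/def2-TZVP//B3LYP-D3(BJ)/def2-SVP, in electronic energy in the gas phase, moves the barrier, counted from the reactant at its lowest located minimum, by 0.9 kcal/mol, which counts as about the same.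

With the shifts told, the barriers themselves can stand in the same order of levels. With the saddle point and the minima on both sides kept as optimised at B3LYP-D3(BJ)/def2-SVP, the barrier in electronic energy above the reactant at its lowest located minimum in the gas phase comes to 5.6 kcal/mol at B3LYP-D3(BJ)/def2-SVP, 5.2 kcal/mol at B3LYP/6-31G(d), 4.9 kcal/mol at B3LYP-D3(BJ)/6-31G(d) and 6.5 kcal/mol at ωB97X-D/def2-TZVP.

Now the two ends of the step, with the levels in that order again. The step comes with a reaction energy in electronic energy between the separate, relaxed molecules of the two sides at B3LYP-D3(BJ)/def2-SVP in the gas phase that comes to 0.8 kcal/mol. Next stands a reaction energy in electronic energy between the separate, relaxed molecules of the two sides at B3LYP/6-31G(d)//B3LYP-D3(BJ)/def2-SVP in the gas phase that comes to 1.1 kcal/mol. Then comes a reaction energy in electronic energy between the separate, relaxed molecules of the two sides at B3LYP-D3(BJ)/6-31G(d)//B3LYP-D3(BJ)/def2-SVP in the gas phase that comes to 0.5 kcal/mol. Finally there is a reaction energy in electronic energy between the separate, relaxed molecules of the two sides at ωB97X-D/def2-TZVP//B3LYP-D3(BJ)/def2-SVP in the gas phase that comes to 0.7 kcal/mol.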